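Which groups sit on or next to the reacting atoms of `C[N-:8][N+:2]#[C:1]C(F)(F)F.Fc1c(F)c(F)c([C:9]#[CH:4])c(F)c1F>>C[n:8]1[n:2][c:1](C(F)(F)F)[c:9](-c2c(F)c(F)c(F)c(F)c2F)[cH:4]1`?

The step drawn here, read from left to right, is a 1,3-dipolar cycloaddition of a nitrile imine to an alkyne.

Take the first molecule, `C[N-:8][N+:2]#[C:1]C(F)(F)F`. Its reacting part is a chain of three atoms: C1, N2 and N8. C1 carries a trifluoromethyl group and is drawn with a triple bond to N2. N2 has the formal positive charge and bears no substituent. N8 has the formal negative charge and carries a methyl group.

What does the second molecule bring? In `[CH:4]#[C:9]c1c(F)c(F)c(F)c(F)c1F`, a triple bond joins C9 to C4. C9 carries a pentafluorophenyl ring, a six-membered carbon ring with fluorine on each of its five free positions. C4 is the end of the alkyne and carries a hydrogen.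

Which atoms become joined? Two bonds form. C1-C9 links the carbon with the trifluoromethyl group to the carbon with the pentafluorophenyl ring. N8-C4 links the nitrogen with the methyl group to the carbon with the hydrogen.

What is new in the product? `C[n:8]1[cH:4][c:9](-c2c(F)c(F)c(F)c(F)c2F)[c:1](C(F)(F)F)[n:2]1` is a pyrazole, with a new five-membered ring of N8, N2, C1, C9 and C4. The formal charges on N2 and N8 are gone. In a drawing of this ring with alternating bonds, C1-N2 and C9-C4 are each double.

Counted from the separated molecules: electronic energies, gas phase, geometries from B3LYP-D3(BJ)/def2-SVP throughout. The barrier of this step: 2.7 kcal/mol at B3LYP-D3(BJ)/def2-SVP; 6.9 kcal/mol at B3LYP-D3(BJ)/def2-TZVP; the move, +4.2 kcal/mol. Over 112 steps of the class, computed alike, that change has a median of +2.5 kcal/mol; its middle eight tenths run from +2.0 kcal/mol to +3.6 kcal/mol: this step lies over the upper end of that span. With the median of the class added, the barrier at B3LYP-D3(BJ)/def2-SVP met the one at B3LYP-D3(BJ)/def2-TZVP within 1.1 kcal/mol in eight of ten or more of the counted steps; the same sum and allowance serve for a next step computed alike. Left as it stands, this step's 2.7 kcal/mol at B3LYP-D3(BJ)/def2-SVP lies 4.2 kcal/mol from its barrier at B3LYP-D3(BJ)/def2-TZVP; with the median added the sum reads 5.2 kcal/mol and misses by 1.7 kcal/mol: outside the allowance. This step does not belong to the 112 steps counted.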